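Start at the reactant end of the path, with two molecules and a drawing that makes claims about them: `c1ccc([C:3]#[N+:4][S-:7])cc1.COC(=O)O[CH:2]=[CH2:1]>>COC(=O)O[C@H:2]1[S:7][N:4]=[C:3](c2ccccc2)[CH2:1]1`. The step drawn here, read from left to right, is a 1,3-dipolar cycloaddition of a nitrile sulfide to an alkene. Take none of that drawing on trust; read it atom by atom. On the left, C3 carries the phenyl ring and stands in a triple bond to N4. N4 bears the formal positive charge and is joined to S7, which bears the formal negative charge. On the right, C2 carries the oxygen of the carbonate group and stands in a double bond to C1, a methylene end. Nothing links the two molecules as drawn. The right-hand side of the drawing demands two new bonds: C3-C1 forms and S7-C2 forms. Check the ends of each: C3 and S7 come from the left-hand molecule, C1 and C2 from the other one. The product as drawn holds a ring of five atoms. In that ring C3 and N4 stand in a double bond and C1 and C2 in a single bond, while the phenyl ring stays on C3 and the carbonate oxygen stays on C2. S7 is now joined to both C2 and N4, and neither S7 nor N4 carries a formal charge in the product.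

Those claims need numbers, and numbers need terms. Unless something else is named, an energy here is an electronic energy at B3LYP-D3(BJ)/def2-SVP in the gas phase and a barrier is counted from the complex of the two partners. By bond order is meant the Wiberg bond order in the IAO basis.

How far apart are C3 and C1 at the opening of the stretch in which these bonds change, and how far apart are S7 and C2? The point at 3% of the stretch of the path in which the bonds change has an electronic energy at B3LYP-D3(BJ)/def2-SVP in the gas phase of 9.1 kcal/mol above the complex of the two partners, with 2.70 Å for C3-C1 (bond order 0.05), 3.05 Å for S7-C2 (0.06).

Where, then, does the transition state lie? The transition state lies at 35% of the stretch of the path in which the bonds change. And what does it cost to reach it? The calculation gives a 14.3 kcal/mol barrier in electronic energy above the complex of the two partners at B3LYP-D3(BJ)/def2-SVP in the gas phase. Beside it stands a 16.3 kcal/mol barrier in electronic energy above the complex of the two partners at ωB97M-V/def2-TZVP//B3LYP-D3(BJ)/def2-SVP in the gas phase. How far have the forming bonds come there, counted by bond order? At the transition state the two forming bonds stand, on average, at 27% of their change in bond order; under 40% counts as early and over 60% as late, so it is early; the per cent of the stretch measures something else, the place on the way. The path has a single stage.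

Now look again at C3 and C1, and at S7 and C2: what lengths and bond orders do these pairs reach further on? The point at 50% of the stretch of the path in which the bonds change has an electronic energy at B3LYP-D3(BJ)/def2-SVP in the gas phase of 10.3 kcal/mol above the complex of the two partners, with 1.98 Å for C3-C1 (bond order 0.58), 2.65 Å for S7-C2 (0.43). At 50% of that stretch the path is not yet at its end: the energy there lies 45.2 kcal/mol above the minimum at the product end of the path. For the whole path, the calculation finds a reaction energy that comes to -34.9 kcal/mol in electronic energy between the minima at the two ends of the path at B3LYP-D3(BJ)/def2-SVP in the gas phase. On the same geometries the more reliable ωB97M-V/def2-TZVP gives this step a reaction energy of -46.2 kcal/mol.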